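`CO[C:6]1=[C:8](C(F)(F)F)[CH2:2][S:4](=O)(=O)[CH2:7]1>>CO[C:6]([C:8](C(F)(F)F)=[CH2:2])=[CH2:7].O=[S:4]=O`

`CO[C:6]1=[C:8](F)[CH2:2][S:4](=O)(=O)[CH2:7]1>>CO[C:6]([C:8](F)=[CH2:2])=[CH2:7].O=[S:4]=O`

As drawn, from left to right, either reaction is a cheletropic loss of sulfur dioxide from a 3-sulfolene to a diene.

The single change between the two structures is the group on C8: the trifluoromethyl member carries a trifluoromethyl group there, the fluoro member a fluorine atom. Each reactant is a sulfone with a five-membered ring of four carbons and one sulfur. In that ring, S4 is bonded to the methylene carbons C2 and C7, C2 is bonded to C8, C7 to C6, and C8 and C6 share the double bond. S4 also bears two oxygen atoms, and C6 bears a methoxy group. In both members C2-S4 and C7-S4 break, C2-C8 and C6-C7 each rise to a double bond, and C8-C6 drops to a single bond. The varied group sits on C8, an atom that keeps its three neighbours while both of its ring bonds change order; C8 stands next to C2, a carbon bonded to S4. The products are sulfur dioxide, made of S4 and its two oxygen atoms, and an open-chain diene that carries the methoxy group on C6 and the varied group on C8.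

Both members' barriers are counted from the reactant at its lowest located minimum; one set of geometries, from B3LYP-D3(BJ)/def2-SVP, serves both levels; a gap is called only where it is larger than 1.0 kcal/mol; the barriers are told in electronic energy, in the gas phase. The trifluoromethyl member comes to a barrier of 17.8 kcal/mol at B3LYP-D3(BJ)/def2-SVP, the fluoro member to one of 19.5 kcal/mol; between the two lies a gap of 1.7 kcal/mol, the trifluoromethyl member being the lower. At B3LYP-D3(BJ)/def2-TZVP the calculation gives 23.4 kcal/mol for the trifluoromethyl member and 24.0 kcal/mol for the fluoro member: the two lie 0.6 kcal/mol apart, too close to call. The barriers move by +5.6 kcal/mol for the trifluoromethyl member and by +4.5 kcal/mol for the fluoro member between B3LYP-D3(BJ)/def2-SVP and B3LYP-D3(BJ)/def2-TZVP; taken as the fluoro member's barrier less the trifluoromethyl member's, the gap is +1.7 kcal/mol at B3LYP-D3(BJ)/def2-SVP and +0.6 kcal/mol at B3LYP-D3(BJ)/def2-TZVP, a move of 1.1 kcal/mol. With 397 pairs of 293 reactions of this class counted, by size, the median move is 5.1 kcal/mol for a barrier and 0.5 kcal/mol for a gap, and eight gaps of ten move by 1.2 kcal/mol or less; the order that is called at B3LYP-D3(BJ)/def2-SVP, in 225 pairs, stands at B3LYP-D3(BJ)/def2-TZVP in 183, is turned round in none and is too close to call in 42; the count holds this pair too. When a further pair of the class is taken up, the gap at B3LYP-D3(BJ)/def2-TZVP is usually found within 1.2 kcal/mol of the gap at B3LYP-D3(BJ)/def2-SVP; a barrier by itself moves by 5.1 kcal/mol in the median, at least twice as far as a gap (0.5 kcal/mol); these numbers leave aside how near either level comes to the truth. Worked on this pair: a move of 1.1 kcal/mol, within the 1.2 kcal/mol that eight of ten keep; the pair's order, called at B3LYP-D3(BJ)/def2-SVP, comes too close to call at B3LYP-D3(BJ)/def2-TZVP.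

How often such an estimate holds was counted on some computed cases of the class; for further cases it may hold less often.

With the geometries unchanged, a better level, ωB97M-V/def2-TZVP, gives barriers of 31.4 kcal/mol for the trifluoromethyl member and 32.4 kcal/mol for the fluoro member.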